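How high is the barrier between the two structures drawn here, and where does the step end? The structures are `C1CC1C[S@@H+:9][SiH2-:4]>>C1CC1C[S:9][SiH3:4]`. The step drawn here, read from left to right, is a shift of a hydrogen from sulfur to silicon in the Lewis adduct of a silylene with a single thiol molecule, the second half of the insertion into the S-H bond, computed in the gas phase.

On the left, S9 carries H9, a formal positive charge and a methylene group, while Si4, bonded to S9, carries a formal negative charge and two other hydrogens. The carbon skeleton ends in a three-membered ring. On the right, both formal charges are gone. Si4-H9 forms and S9-H9 breaks. Three things have to be known before any energy. How long are these two bonds at the saddle point? How far has each come there? And what becomes of Si4-S9, drawn as a single bond on both sides?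

Lengths come first. The path opens with an S9-H9 distance of 1.36 Å at the reactant end of the path and closes with an Si4-H9 distance of 1.49 Å at the product end of the path. The saddle point between them has Si4-H9 at 1.66 Å and S9-H9 at 1.62 Å at the transition state. Progress needs a second measure. The charges are IAO charges and the bond orders are of Wiberg's kind, in the IAO basis, at B3LYP-D3(BJ)/def2-SVP. Si4-H9 has covered 57% of the way to its product bond order at the transition state, and S9-H9 has covered 56% of the way to its product bond order. Does either bond have the edge? At the transition state, Si4-H9 and S9-H9 are about equally far along. The same structure holds an Si4-S9 bond order of 0.81 at the transition state.

Where between reactant and product does that place the saddle point, and is there any intermediate stage to worry about? This is a central transition state, and the path runs in one stage.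

The drawn formal charges raise a further question: what do the atoms themselves carry on the way there? The calculation has a charge of -0.07 e on Si4 at the reactant end of the path and a charge of 0.16 e on Si4 at the transition state. Across the bond stand a charge of 0.21 e on S9 at the reactant end of the path and a charge of -0.03 e on S9 at the transition state.

Now the energy, and a sceptic wants the convention stated. Unless something else is named, barriers are counted from the minimum at the reactant end of the path and given in electronic energy, in the gas phase, at ωB97M-V/def2-TZVP//B3LYP-D3(BJ)/def2-SVP. How high is the climb, and can one method alone be trusted with it? Level after level on the same structures (the saddle point and the minima on both sides, from B3LYP-D3(BJ)/def2-SVP), the barrier in electronic energy above the minimum at the reactant end of the path in the gas phase reads 15.3 kcal/mol at B3LYP-D3(BJ)/def2-SVP, 19.2 kcal/mol at M06-2X/6-31G(d), 17.8 kcal/mol at M06-2X/def2-TZVP, 16.8 kcal/mol at ωB97X-D/6-311+G(d,p) and 18.9 kcal/mol at ωB97M-V/def2-TZVP. And where does the step end? The path closes with a reaction energy of -44.5 kcal/mol between the minima at the two ends of the path, in electronic energy at ωB97M-V/def2-TZVP//B3LYP-D3(BJ)/def2-SVP in the gas phase.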